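Which groups sit on the reacting atoms? The step as drawn is `C[N-:7][N+:2]#[C:4]c1c(F)c(F)c(F)c(F)c1F.C1C[C:5](=[O:8])C1>>C[N:7]1[N:2]=[C:4](c2c(F)c(F)c(F)c(F)c2F)[O:8][C:5]12CCC2`.

The left side holds two molecules. One is a chain of three atoms, N7, N2 and C4, with a methyl group on N7 and a pentafluorophenyl ring on C4. N7 bears a formal negative charge, N2 bears a formal positive charge, and a triple bond joins N2 to C4. The other molecule is cyclobutanone, a four-membered carbon ring in which C5 carries O8 as its carbonyl oxygen. Two ring methylene groups flank C5.

The step drawn here, read from left to right, is a 1,3-dipolar cycloaddition of a nitrile imine to a carbonyl group.

Which bonds are new on the product side? Two bonds form: C4-O8 and N7-C5. Each joins an end of the three-atom chain to an end of the carbonyl group, with the oxygen going to the aryl-bearing carbon and the methyl-bearing nitrogen going to the carbonyl carbon.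

Which bonds are gone? No pair of bonded atoms comes apart. O8-C5 drops to a single bond, and C4-N2 is a double bond on the product side. N7 and N2 bear no formal charge there.

What does the product side hold? It holds one molecule, `C[N:7]1[N:2]=[C:4](c2c(F)c(F)c(F)c(F)c2F)[O:8][C:5]12CCC2`. Its new five-membered ring runs through N7, N2, C4, O8 and C5, and C5 is shared with the four-membered ring.

Each reaction energy is the difference between the separate, relaxed molecules of the two sides: what the product side has, less what the reactant side has; in this class two molecules become one; a single level serves throughout, B3LYP-D3(BJ)/def2-SVP in the gas phase, for geometries and harmonic frequencies too.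

A correction of +4.6 kcal/mol leads from this step's reaction energy of -48.4 kcal/mol in electronic energy to -43.8 kcal/mol with zero-point energy.

Zero-point energy is what vibrations hold even at absolute zero; one molecule made from two has more vibrations than the two had together.

Over all 22,029 computed steps in which two molecules become one, whatever their class, none larger than 28 non-hydrogen atoms, the corrections centre on a median of +4.5 kcal/mol, with four in five between +3.4 kcal/mol and +5.6 kcal/mol; a step of an unknown class can go by this: add 4.5 kcal/mol to its electronic reaction energy, give or take 1.1 kcal/mol. That margin comes from the classes counted, most of them cycloadditions, and holds less often outside them.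

Counting this class alone, 67 steps give a median correction of +5.2 kcal/mol, four in five between +4.2 kcal/mol and +6.3 kcal/mol; the step told here stands inside that range.

For a further step of the class: add 5.2 kcal/mol to its electronic reaction energy to obtain the one with zero-point energy; margin 1.1 kcal/mol, that range's farthest reach from its median; the margins told here describe the correction's spread, not the reaction energy's accuracy.

For this step the count of molecules alone leads to -43.9 kcal/mol, the calculation to -43.8 kcal/mol: a gap of 0.1 kcal/mol, inside the count's margin of 1.1 kcal/mol.

By the class's rule the estimate is -48.4 kcal/mol plus 5.2 kcal/mol, or -43.2 kcal/mol: a gap of 0.6 kcal/mol to the computed -43.8 kcal/mol, inside that rule's margin of 1.1 kcal/mol; of the two the rule by the count of molecules lands nearer.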